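`COC(=O)C[N+:5](=[CH2:6])[O-:1].C1COC([C:7]#[CH:2])O1`

Student: When this nitrone meets the alkyne, which atoms end up joined, and how high is the barrier on the way there?

Tutor: Begin with the ring of five atoms in which the bonds change: O1, N5, C6, C7 and C2. Keep those labels in view and read the reaction as drawn: `COC(=O)C[N+:5](=[CH2:6])[O-:1].C1COC([C:7]#[CH:2])O1>>COC(=O)C[N:5]1[CH2:6][C:7](C2OCCO2)=[CH:2][O:1]1`. The step drawn here, read from left to right, is a 1,3-dipolar cycloaddition of a nitrone to an alkyne.

Let us go through the left-hand partner atom by atom. N5 carries the formal positive charge. It is doubly bonded to C6, a methylene end, and singly bonded to O1, which carries the formal negative charge. N5 also holds a chain that ends in the methyl ester group, and nothing in that chain changes in the drawing.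

The right-hand partner is built around the triple bond C7-C2. C2 is the terminal carbon and bears a hydrogen. C7 bears the other substituent. That substituent is a five-membered ring with two oxygen atoms.

Now match the ends. C6 meets C7, and C6-C7 is a new bond. O1 meets C2, and O1-C2 is a new bond. These two bonds close the ring through N5. In the drawn product, C6-N5 drops to a single bond and C7-C2 drops to a double bond. N5 and O1 are bonded on both sides of the arrow, and neither carries a formal charge on the right. The ring with two oxygen atoms stays on C7.

Now the numbers, and a word on how they are counted: unless something else is named, an energy here is an electronic energy at B3LYP-D3(BJ)/def2-SVP in the gas phase and a barrier is counted from the complex of the two partners. In the same way, charges are IAO charges and bond orders are Wiberg bond orders in the IAO basis.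

Keep your eye on C6-C7 and O1-C2 along the path: once 25% of the stretch of the path in which the bonds change lies behind, the electronic energy at B3LYP-D3(BJ)/def2-SVP in the gas phase has come to 9.8 kcal/mol above the complex of the two partners; C6-C7 measures 2.40 Å (bond order 0.17), O1-C2 measures 2.26 Å (0.17).

Where does the transition state lie? 40% of the stretch of the path in which the bonds change lies before the transition state. The two forming bonds have made 30% of their change in bond order at the transition state, on average: by that measure (under 40% early, over 60% late) it is early; where it lies on the way, in per cent of the stretch, is another measure.

How high is that saddle point? The climb comes out as an 11.7 kcal/mol barrier at B3LYP-D3(BJ)/def2-SVP in the gas phase, in electronic energy, above the complex of the two partners. Beside it stands a 15.2 kcal/mol barrier at ωB97M-V/def2-TZVP//B3LYP-D3(BJ)/def2-SVP in the gas phase, in electronic energy, above the complex of the two partners. The path has a single stage.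

Now go on to the close of the stretch and read C6-C7 and O1-C2 once again: once 100% of the stretch of the path in which the bonds change lies behind, the electronic energy at B3LYP-D3(BJ)/def2-SVP in the gas phase has come to 36.2 kcal/mol below the complex of the two partners; C6-C7 measures 1.56 Å (bond order 0.96), O1-C2 measures 1.43 Å (1.01).

The point at 100% of that stretch is not the path's end: its energy stands 13.7 kcal/mol above the minimum at the product end of the path. For the whole step, the calculation gives a reaction energy of -49.9 kcal/mol at B3LYP-D3(BJ)/def2-SVP in the gas phase, in electronic energy, between the minima at the two ends of the path.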